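`C[C:9]#[N+:7][S-:6].C[C:4](C)=[CH:3]CC#N>>C[C:9]1=[N:7][S:6][C:4](C)(C)[C@@H:3]1CC#N`

`C[C:9]#[N+:7][S-:6].C[C:4](C)=[CH:3]C1CC1>>C[C:9]1=[N:7][S:6][C:4](C)(C)[C@@H:3]1C1CC1`

The two reactions drawn here belong to one class: read from left to right, each is a 1,3-dipolar cycloaddition of a nitrile sulfide to an alkene.

Same in the cyanomethyl member and the cyclopropyl member: the nitrile sulfide. It has a methyl group on C9, C9 triple-bonded to N7, and N7 bonded to S6, drawn with the plus charge on N7 and the minus charge on S6. Also the same: the alkene core. The double bond is C3-C4, C4 carries two methyl groups, and C3 carries one hydrogen. Two bonds form in the same step, C9-C3 and S6-C4, and no bond breaks as drawn. C3-C4 drops to a single bond. C9-N7 is drawn triple in the nitrile sulfide and double in the product.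

The one group that changes sits directly on C3, an atom that gains a bond. In the cyanomethyl member it is a methylene carrying a cyano group. In the cyclopropyl member it is a cyclopropyl ring joined through one of its carbons.

Each product is a neutral five-membered ring. The ring runs C9, N7, S6, C4, C3 and back to C9. C3 is drawn as a stereocentre, with its hydrogen and the varied group attached.

Which barrier is the lower is said only for gaps over 1.0 kcal/mol; the numbers compared are electronic energies in the gas phase; the zero of both barriers is the separated molecules; each structure is the one optimised at B3LYP-D3(BJ)/def2-SVP, whatever the level of its energy.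

For the cyanomethyl member the barrier at B3LYP-D3(BJ)/def2-SVP is 5.7 kcal/mol, for the cyclopropyl member it is 7.4 kcal/mol; between the two lies a gap of 1.7 kcal/mol, the cyanomethyl member being the lower.

At B3LYP-D3(BJ)/def2-TZVP the calculation gives 9.0 kcal/mol for the cyanomethyl member and 10.4 kcal/mol for the cyclopropyl member: the two lie 1.4 kcal/mol apart, and the cyanomethyl member has the lower barrier.

From B3LYP-D3(BJ)/def2-SVP to B3LYP-D3(BJ)/def2-TZVP the cyanomethyl member's barrier moves by +3.3 kcal/mol and the cyclopropyl member's by +3.0 kcal/mol; the gap, the cyclopropyl member's barrier less the cyanomethyl member's, goes from +1.7 kcal/mol to +1.4 kcal/mol: a move of 0.3 kcal/mol.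

With 522 pairs of 364 reactions of this class counted, a single barrier moves by a median of 2.7 kcal/mol, the gap of a pair by a median of 0.4 kcal/mol, signs left aside; eight of ten gaps stay within 0.8 kcal/mol; the order that is called at B3LYP-D3(BJ)/def2-SVP, in 284 pairs, stands at B3LYP-D3(BJ)/def2-TZVP in 254, is turned round in none and is too close to call in 30; this pair is one of those counted.

For a further pair of this class, take the gap at B3LYP-D3(BJ)/def2-SVP as the estimate of the gap at B3LYP-D3(BJ)/def2-TZVP, usually to within 0.8 kcal/mol; a barrier by itself moves by 2.7 kcal/mol in the median, at least twice as far as a gap (0.4 kcal/mol); how true either level is lies outside these numbers.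

This pair's gap moves by 0.3 kcal/mol, within the allowance of 0.8 kcal/mol; the cyanomethyl member has the lower barrier at B3LYP-D3(BJ)/def2-SVP and at B3LYP-D3(BJ)/def2-TZVP alike: the order holds.

How often such an estimate holds was counted on some computed cases of the class; for further cases it may hold less often.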